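What could the forecaster see when it made its guesses, and what could it not? It could see the structures, the bonds that change, the level and the medium. It could see no computed number at all. Take the same seat and look at the drawing: `CN=[C:1]=[N:2]C.COc1ccc([C:3](=[O:9])[OH:8])cc1>>C/N=[C:1](/[NH:2]C)[O:9][C:3](c1ccc(OC)cc1)=[O:8]`.

The step drawn here, read from left to right, is an addition of a carboxylic acid to a carbodiimide over a ring of six, giving the O-acylisourea.

Partner A is `CN=[C:1]=[N:2]C`, which bears C1 and N2, and partner B is `COc1ccc([C:3](=[O:9])[OH:8])cc1`, which bears C3, H8, O8 and O9.

Read the labels with me. C1 is bonded to N2 and to the other nitrogen, and C3 carries O8 and O9, with H8 on O8. Two bonds form, N2-H8 and C1-O9, and one breaks, O8-H8. In the same step N2-C1 drops to a single bond, O9-C3 drops to a single bond and C3-O8 rises to a double bond.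

Now follow the reasoning you are about to test. The forecaster pictured O9 attacking C1 and H8 passing from O8 to N2. It expected the one carboxyl group to supply the attacking oxygen and the proton. It reasoned that this ring would be more comfortable than an addition over four centres. The forecaster judged that C1 would stay quite reactive. It reasoned that the methoxy group would make O9 a somewhat better nucleophile and O8 a somewhat poorer proton donor. It concluded that these two effects would roughly cancel. It expected a barrier typical of an acid with a plain ring.

And the lengths? It thought the motion of the proton would be the easiest coordinate. It expected H8 to stand between O8 and N2 and still a little closer to O8. What should the transition state look like? It expected C1-O9 to be partly formed. It reasoned that bond formation and proton transfer would each stand about midway. It concluded that the transition state would be central.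

Now to the calculation. The level is ωB97M-V/def2-TZVP//B3LYP-D3(BJ)/def2-SVP in the gas phase and the energies are given in electronic energy, unless something else is named; a barrier is counted from the complex of the two partners.

How high is the climb? The calculation gives a barrier in electronic energy above the complex of the two partners at ωB97M-V/def2-TZVP//B3LYP-D3(BJ)/def2-SVP in the gas phase that comes to 16.8 kcal/mol. The blind forecast of 18.0 kcal/mol for the barrier in electronic energy above the complex of the two partners at ωB97M-V/def2-TZVP//B3LYP-D3(BJ)/def2-SVP in the gas phase came out 1.2 kcal/mol too high, which counts as a hit. Over the whole path there is a -8.9 kcal/mol reaction energy in electronic energy between the minima at the two ends of the path at ωB97M-V/def2-TZVP//B3LYP-D3(BJ)/def2-SVP in the gas phase.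

What does the saddle point cost each partner in shape? The electronic distortion energy of partner B at B3LYP-D3(BJ)/def2-SVP in the gas phase, 40.5 kcal/mol, is larger than that of partner A, 14.6 kcal/mol. Between the two partners stands an electronic interaction energy of -54.2 kcal/mol between the two distorted partners at the transition state at B3LYP-D3(BJ)/def2-SVP in the gas phase.

Now look at the geometry of that saddle point, which carries a single imaginary frequency of 489i cm-1. Take the new bond to the proton. The optimised structure places N2-H8 at 1.16 Å at the transition state, against N2-H8 at 1.02 Å at the product end of the path. The blind forecast of 1.30 Å for N2-H8 at the transition state came out 0.14 Å too long.

For the bond that breaks, compare O8-H8 at 1.00 Å at the reactant end of the path with O8-H8 at 1.34 Å at the transition state. The forecast of 1.15 Å for O8-H8 came out 0.19 Å too short.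

The remaining new bond, between the two heavy atoms, comes out with C1-O9 at 2.09 Å, against C1-O9 at 1.41 Å at the product end of the path.

Two further measures help you here. The bond orders are of Wiberg's kind, in the IAO basis and the charges are IAO charges, at B3LYP-D3(BJ)/def2-SVP. How much charge has crossed between the partners? Partner A has given up 0.22 e of charge at the transition state, and partner B has taken up 0.22 e of charge at the transition state.

How far has each bond come? N2-H8 stands at 59% of its change in bond order at the transition state, and O8-H8 stands at 60% of its change in bond order. For the heavy-atom bond, C1-O9 stands at 25% of its change in bond order. That bond is less far along than the forecaster's guess of about midway. On average the three forming and breaking bonds stand at 48% of their change in bond order, with a synchronicity of 0.76 at the transition state.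

The blind forecast that the transition state would be central holds: the transition state is central.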